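On seeing the structures, the forecaster thought of a hydroxyl group shifting from one end of a three-carbon allyl unit to the other. The reaction is `C[C:7](=[C:4](N)N)[CH2:5][OH:9]>>C[C:7]([C:4](N)(N)[OH:9])=[CH2:5]`. In the reactant `C[C:7]([CH2:5][OH:9])=[C:4](N)N` the oxygen O9 is bonded to the methylene carbon C5, and C4 bears two amino groups. In the product `[CH2:5]=[C:7](C)[C:4](N)(N)[OH:9]` O9 is bonded to C4, and C5 is a terminal methylene carbon. Between the two pictures C4-O9 forms and C5-O9 breaks. C4-C7 drops to a single bond, and C5-C7 rises to a double bond. The four reacting atoms C4, C7, C5 and O9 make up a four-membered ring at the saddle point.

The forecaster reasoned that a shift of a single atom over such a small ring should be costly in itself. It reasoned that the two amino groups would spread positive charge building up at C4 as the old bond to oxygen stretches, and that the oxygen would take up negative charge. The forecaster pictured a transition state with the character of an ion pair, and it expected this charge stabilisation to pay part of the cost. The forecaster thought the methyl group on C7 would help a little as well. The barrier was therefore expected to be large, though lowered by the substituents.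

On the look of the saddle point, the forecaster argued that the product gives up the conjugation of the diamino end with the alkene. It concluded that the product should lie above the reactant, so that the transition state should come late. The forecaster expected the forming bond to oxygen to be somewhat shorter than the breaking one.

Now the calculation, geometry before energy. The saddle point shows 2.52 Å for C4-O9 and 2.32 Å for C5-O9 at the transition state. For the electronic side, by bond order is meant the Wiberg bond order in the IAO basis, by charge the IAO charge, at B3LYP-D3(BJ)/def2-SVP on the data set's geometries. How far has each bond to oxygen come? The calculation gives C4-O9 with a bond order of 0.18 at the transition state and C5-O9 with a bond order of 0.30. As shares of the whole change: C4-O9 has made 19% of its change in bond order, and C5-O9 has made 69% of its change in bond order. In the carbon skeleton the calculation finds C4-C7 with a bond order of 1.19 and C5-C7 with a bond order of 1.60. The charges it gives are 0.35 e on C4, -0.17 e on C5 and -0.88 e on O9. On the two oxygen bonds as a pair: on average the two forming and breaking bonds stand at 44% of their change in bond order.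

What does the shift cost? A word on the convention: barriers are counted from the reactant as the data set optimised it on its own; unless something else is named they are given in electronic energy, in the gas phase, at B3LYP-D3/TZVP. Bond orders and charges are ours, at B3LYP-D3(BJ)/def2-SVP on the geometries of the RGD1 data set; the energies are that set's own, at B3LYP-D3/TZVP; the set assigned the saddle point to this reaction with a trained classifier, and it reports no path followed from it at a DFT level. The calculation gives a barrier in electronic energy at B3LYP-D3/TZVP in the gas phase (above the reactant as the data set optimised it on its own) that comes to 44.4 kcal/mol. For the balance of the two sides it gives a reaction energy in electronic energy at B3LYP-D3/TZVP in the gas phase (between the molecules of the two sides, each as the data set optimised it on its own) that comes to 0.3 kcal/mol. The way back has a 44.1 kcal/mol reverse barrier in electronic energy at B3LYP-D3/TZVP in the gas phase (above the product as the data set optimised it on its own).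

That leaves the verdicts, item by item. On the height of the barrier: the blind forecast of 38.0 kcal/mol for the barrier in electronic energy at B3LYP-D3/TZVP in the gas phase (above the reactant as the data set optimised it on its own) was 6.4 kcal/mol too low. On the position of the saddle point: the blind forecast that the transition state would be late does not hold: the saddle point is central. On the new bond to oxygen: the blind forecast of 2.00 Å for C4-O9 at the transition state was 0.52 Å too short. On the old bond to oxygen: the forecast of 2.15 Å for C5-O9 was 0.17 Å too short.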